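Here is the step on the page: `CC[N:5]=[C:10]=[N:3]CC.C[C:6](=[O:7])[OH:1]>>CC[NH:5]/[C:10](=[N:3]/CC)[O:7][C:6](C)=[O:1]`. On seeing it, the forecaster reasoned that C10 was strongly electrophilic because it sat between two nitrogens in a cumulated system.

The step drawn here, read from left to right, is an addition of a carboxylic acid to a carbodiimide over a ring of six, giving the O-acylisourea. Partner A is `CC[N:5]=[C:10]=[N:3]CC`, which bears N3, N5 and C10, and partner B is `C[C:6](=[O:7])[OH:1]`, which bears O1, H1, C6 and O7.

Reading the drawing atom by atom, O7 is the carbonyl oxygen of the acid and O1 is its hydroxyl oxygen, the one carrying H1. Each nitrogen of the carbodiimide carries an ethyl group, and C6 carries a methyl group. In the product, C10 is joined to O7, N3 and N5, the former H1 sits on N5, and O1 is the carbonyl oxygen. Three drawn changes come out of that: C10-O7 forms, N5-H1 forms and O1-H1 breaks. The drawing also demands some rearranging around them: O7-C6 drops to a single bond, C6-O1 rises to a double bond and N5-C10 drops to a single bond.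

The forecaster reasoned that electron density would shift toward N5 as O7 began to bond to C10. It thought that this shift would make N5 more basic and pull H1 across. The ethyl groups should raise the basicity of N5 a little. The forecaster reasoned that the two halves of the change would reinforce each other. The forecaster judged that the barrier would come mainly from breaking the strong O1-H1 bond and bending the carbodiimide out of linearity. For the moving hydrogen, the forecaster pictured a spot roughly midway between O1 and N5. It expected H1 to stay slightly closer to the oxygen it was leaving, with O1-H1 stretched past its normal length and N5-H1 longer still. The forecaster expected the forming C10-O7 bond to be long and loose, and it concluded that the transition state would be central.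

The calculation takes these questions one bond at a time, starting with the bond that H1 is leaving. The optimised structure starts from O1-H1 measuring 1.00 Å at the reactant end of the path and arrives at O1-H1 measuring 1.38 Å at the transition state. The forecast of 1.15 Å for O1-H1 is 0.23 Å shorter than the calculated value.

The bond that H1 is making comes next. The saddle point has N5-H1 measuring 1.15 Å, on the way to N5-H1 measuring 1.02 Å at the product end of the path. The blind forecast of 1.30 Å for N5-H1 at the transition state is 0.15 Å longer than the calculated value.

For the new carbon-oxygen bond, the same structure has C10-O7 measuring 2.10 Å, and the far end of the path has C10-O7 measuring 1.42 Å at the product end of the path.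

A chemist wants a second yardstick beside the lengths. From here on, the bond orders are of Wiberg's kind, in the IAO basis and the charges are IAO charges, at B3LYP-D3(BJ)/def2-SVP. The transition state carries a bond order of 0.58 for N5-H1 at the transition state, a bond order of 0.29 for O1-H1 and a bond order of 0.23 for C10-O7. Measured against the whole trip, N5-H1 has covered 63% of the way to its product bond order, and O1-H1 has covered 64% of the way to its product bond order. C10-O7 has covered 25% of the way to its product bond order. On average the three forming and breaking bonds stand at 50% of their change in bond order, and the structure has a synchronicity of 0.74 at the transition state. The blind forecast that the transition state would be central holds: the transition state is central.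

Along the path the bonds change in one stage. As for the sequence, along the path O1-H1 and N5-H1 change together, and along the path C10-O7 lags behind O1-H1.

The bonds that stay in place are on the move as well. On the acid side the transition state has a bond order of 1.44 for C6-O1 at the transition state and a bond order of 1.45 for O7-C6. On the carbodiimide side it has a bond order of 1.49 for N5-C10 and a bond order of 2.11 for C10-N3.

Charge passes between the two molecules at this point: partner A has given up 0.24 e of charge at the transition state, and partner B has taken up 0.24 e of charge at the transition state. The frontier orbitals of the separate molecules are worth a look beside that. The gap from the HOMO of partner A to the LUMO of partner B at B3LYP-D3(BJ)/def2-SVP, 6.9 eV, is smaller than the gap from the HOMO of partner B to the LUMO of partner A at B3LYP-D3(BJ)/def2-SVP, 8.4 eV.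

That leaves what the step costs. What follows is electronic energy at ωB97M-V/def2-TZVP on geometries from B3LYP-D3(BJ)/def2-SVP in the gas phase wherever nothing else is named, with each barrier counted from the separated molecules. The price of pulling each molecule into its transition-state shape comes first. The electronic distortion energy of partner A at B3LYP-D3(BJ)/def2-SVP in the gas phase, 13.4 kcal/mol, is smaller than that of partner B, 45.4 kcal/mol. What the two distorted molecules offer each other is an electronic interaction energy of -59.0 kcal/mol between the two distorted partners at the transition state at B3LYP-D3(BJ)/def2-SVP in the gas phase.

Over the whole step, the calculation arrives at a reaction energy in electronic energy between the separate, relaxed molecules of the two sides at ωB97M-V/def2-TZVP//B3LYP-D3(BJ)/def2-SVP in the gas phase that comes to -18.1 kcal/mol. The climb itself comes out as a 6.3 kcal/mol barrier in electronic energy above the separated molecules at ωB97M-V/def2-TZVP//B3LYP-D3(BJ)/def2-SVP in the gas phase. The blind forecast of 18.0 kcal/mol for the barrier in electronic energy above the separated molecules at ωB97M-V/def2-TZVP//B3LYP-D3(BJ)/def2-SVP in the gas phase lies 11.7 kcal/mol over the calculated value.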